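`CC(C)/[CH:9]=[S+:4]/[O-:8].C[Si](C)(C)[C:7]#[CH:6]>>CC(C)[C@H:9]1[S:4][O:8][CH:6]=[C:7]1[Si](C)(C)C`

`CC(C)/[CH:9]=[S+:4]/[O-:8].c1ccc([C:7]#[CH:6])nc1>>CC(C)[C@H:9]1[S:4][O:8][CH:6]=[C:7]1c1ccccn1`

As drawn, from left to right, either reaction is a 1,3-dipolar cycloaddition of a sulfine (a thiocarbonyl oxide) to an alkyne.

One thing differs between the two drawings: the group on C7. In the trimethylsilyl member it is a silicon atom carrying three methyl groups; in the 2-pyridyl member it is a pyridine ring, joined through the carbon next to its ring nitrogen. That group sits directly on an atom that gains a bond. Everything else is shared. The sulfine is the same molecule in both: an isopropyl group and a hydrogen on C9, C9 double-bonded to S4, and S4 carrying O8, with the positive charge drawn on S4 and the negative charge on O8. Each alkyne is terminal: C6 carries a hydrogen, and C7 carries the group. Two bonds form, C9-C7 and O8-C6. C9-S4 drops to a single bond, and the triple bond C7-C6 ends up as a ring double bond. No atom leaves, so each product holds every atom of its two partners. The product in each case is a five-membered ring running C9, S4, O8, C6, C7, with sulfur and oxygen bonded to each other. The isopropyl group stays on C9, now a stereocentre, and the changed group stays on C7, an alkene carbon beside it.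

For either member a barrier is the height above the separated molecules; a gap is called only where it is larger than 1.0 kcal/mol; both levels use one set of geometries, optimised at B3LYP-D3(BJ)/def2-SVP; electronic energy and the gas phase apply to every barrier here.

The barriers at B3LYP-D3(BJ)/def2-SVP are 9.6 kcal/mol for the trimethylsilyl member and 7.7 kcal/mol for the 2-pyridyl member; between the two lies a gap of 1.9 kcal/mol, the 2-pyridyl member being the lower.

At B3LYP-D3(BJ)/def2-TZVP the barrier is 17.9 kcal/mol for the trimethylsilyl member and 17.0 kcal/mol for the 2-pyridyl member; the gap, 0.9 kcal/mol, is too close to call.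

From B3LYP-D3(BJ)/def2-SVP to B3LYP-D3(BJ)/def2-TZVP the trimethylsilyl member's barrier moves by +8.3 kcal/mol and the 2-pyridyl member's by +9.3 kcal/mol: the gap (the 2-pyridyl member's barrier less the trimethylsilyl member's) goes from -1.9 kcal/mol to -0.9 kcal/mol and so moves by 1.0 kcal/mol.

Across 562 counted pairs of 457 reactions in this class, the same change of level moves a barrier by 8.1 kcal/mol in the median and a pair's gap by 0.6 kcal/mol, sizes without sign; eight of ten gaps move by 1.0 kcal/mol or less; among the 276 pairs with a called gap at B3LYP-D3(BJ)/def2-SVP the order is the same at B3LYP-D3(BJ)/def2-TZVP for 217, the other way round for none and too close to call for 59; this pair is among those counted.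

When a further pair of the class is taken up, take the gap at B3LYP-D3(BJ)/def2-SVP as the estimate of the gap at B3LYP-D3(BJ)/def2-TZVP, usually to within 1.0 kcal/mol; against a gap's 0.6 kcal/mol, a barrier's own median move is 8.1 kcal/mol: twice as much or more; these numbers leave aside how near either level comes to the truth.

For this pair the gap's move is 1.0 kcal/mol: within the 1.0 kcal/mol that covers eight cases of ten; the 2-pyridyl member has the lower barrier at B3LYP-D3(BJ)/def2-SVP; at B3LYP-D3(BJ)/def2-TZVP the two are too close to call.

How often such an estimate holds was counted on some computed cases of the class; for further cases it may hold less often.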